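Every reacting carbon in this reaction has its groups drawn plainly: `COC(=O)[C:9](C)=[C:8]=O.C1C[CH:1]=[CH:7]1>>COC(=O)[C@:9]1(C)[C:8](=O)[C@H:7]2CC[C@@H:1]12`. The step drawn here, read from left to right, is a [2+2] cycloaddition of a ketene with an alkene to a cyclobutanone.

What does the ketene carry? Its two reacting carbons are C9 and C8, joined by a double bond. C9 bears a methyl group and a methyl ester group, and the carbonyl carbon of that ester is bonded directly to C9. C8 bears a double bond to oxygen and has no hydrogen and no further carbon group.

What does the alkene carry? It is cyclobutene, a ring of four carbons. C1 and C7 are joined by the double bond of the ring. Each of them bears one hydrogen and one methylene group, and the two methylene groups are bonded to each other. Both alkene carbons carry the same groups as drawn.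

Which bonds change? C9-C1 forms, joining the carbon with the methyl and ester groups to one alkene carbon. C8-C7 forms, joining the carbon that bears the oxygen to the other alkene carbon. In the same step, C9-C8 drops to a single bond and C7-C1 drops to a single bond.

What is new in the product? A second four-membered ring now stands on C9, C8, C7 and C1, and the two rings share the bond between C7 and C1. C8 is a ketone carbon within that ring. C9 now has four carbon neighbours: the methyl carbon, the ester carbon, C8 and C1. The drawn product has a defined configuration at C9, C7 and C1.

Both barriers are electronic energies in the gas phase, counted from the separated molecules, on geometries from B3LYP-D3(BJ)/def2-SVP. Between M06-2X/def2-TZVP and ωB97M-V/def2-TZVP this step's barrier moves by -0.7 kcal/mol: from 21.1 kcal/mol to 20.4 kcal/mol. That move has a median of +0.1 kcal/mol in its class (87 steps computed alike) and runs from -0.5 kcal/mol to +0.5 kcal/mol in eight of ten: this step lies under the lower end of that span. Between M06-2X/def2-TZVP and ωB97M-V/def2-TZVP the class's median move is small, +0.1 kcal/mol: on a next step of this class computed alike it is the allowance that counts: 0.6 kcal/mol around the barrier at M06-2X/def2-TZVP with the median added, as in eight of ten or more of these steps. On this step itself 21.1 kcal/mol with the median added gives 21.2 kcal/mol, 0.8 kcal/mol from the 20.4 kcal/mol at ωB97M-V/def2-TZVP: outside that allowance; with nothing added the two barriers lie 0.7 kcal/mol apart; this step is one of the 87 steps counted.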